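Student: How high is the barrier for this ring contraction, and how does the number differ from one level of theory to the next?

Tutor: Let us begin with the molecule itself, `C[C:1]1=[C:6](O)[NH:7][CH2:5][CH2:4]O1`. It is a six-membered ring that holds one oxygen and one nitrogen. C1 carries a methyl group and is bonded to the ring oxygen; it shares a double bond with C6. C6 carries a hydroxyl group and is bonded to N7, which bears one hydrogen. N7 is joined to the methylene C5, C5 to the methylene C4, and C4 to the ring oxygen.

Now the product, `C[C@:1]1(/[C:6](O)=[NH+:7]\[CH2-:5])O[CH2:4]1`. The bond C4-C5 breaks, and the bond C4-C1 forms. C4 keeps its bond to the oxygen, and the oxygen keeps its bond to C1, so a three-membered ring of C1, C4 and oxygen closes, with the methyl group still on C1. The bond C6-C1 drops to a single bond. C5 stays attached to N7 alone and is drawn with a negative formal charge, while N7 is drawn with a positive one and a double bond to C6.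

So a carbon-carbon bond is given up, another is made, and charges are separated as drawn. How high is the saddle point between these two minima? A convention is needed before any energy: what follows is electronic energy at B3LYP-D3(BJ)/def2-SVP in the gas phase wherever nothing else is named, with each barrier counted from the minimum at the reactant end of the path.

For the climb out of the six-membered ring, the calculation finds a barrier of 86.0 kcal/mol in electronic energy above the minimum at the reactant end of the path at B3LYP-D3(BJ)/def2-SVP in the gas phase. On the product side it gives a reaction energy in electronic energy between the minima at the two ends of the path at B3LYP-D3(BJ)/def2-SVP in the gas phase that comes to 57.3 kcal/mol.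

What do the other levels say for the same saddle point and minima? Here is the whole series: with the saddle point and the minima on both sides kept as optimised at B3LYP-D3(BJ)/def2-SVP, the barrier in electronic energy above the minimum at the reactant end of the path in the gas phase comes to 86.0 kcal/mol at B3LYP-D3(BJ)/def2-SVP, 85.8 kcal/mol at B3LYP/def2-SVP, 89.3 kcal/mol at M06-2X/def2-TZVP and 90.8 kcal/mol at ωB97M-V/def2-TZVP.

Take the shifts one at a time, starting with the same basis set: set against B3LYP-D3(BJ)/def2-SVP, B3LYP/def2-SVP//B3LYP-D3(BJ)/def2-SVP moves the barrier, counted from the minimum at the reactant end of the path, by 0.2 kcal/mol, which counts as about the same, both in electronic energy in the gas phase. Next in line, set against B3LYP-D3(BJ)/def2-SVP, M06-2X/def2-TZVP//B3LYP-D3(BJ)/def2-SVP raises the barrier, counted from the minimum at the reactant end of the path, by 3.3 kcal/mol, both in electronic energy in the gas phase. Then the remaining level: set against B3LYP-D3(BJ)/def2-SVP, ωB97M-V/def2-TZVP//B3LYP-D3(BJ)/def2-SVP raises the barrier, counted from the minimum at the reactant end of the path, by 4.8 kcal/mol, both in electronic energy in the gas phase.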